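Notes to self on this one, the step as drawn: `Clc1ccc([CH:1]=[N+:8]=[N-:4])cc1.c1coc([C:3]#[CH:5])c1>>Clc1ccc([C@H:1]2[N:8]=[N:4][CH:5]=[C:3]2c2ccco2)cc1`. Two bonds have to be made, C1-C3 and N4-C5, and no bond has to be broken outright. The other changes sit in bonds already there. C1-N8 drops to a single bond. C3-C5 is drawn triple on the left and double on the right.

Who carries what. In `Clc1ccc([CH:1]=[N+:8]=[N-:4])cc1` C1 is the carbon with one hydrogen and the chlorophenyl ring, N8 is the middle nitrogen of the chain, and N4 is the terminal nitrogen. In `c1coc([C:3]#[CH:5])c1` C3 is the alkyne carbon bonded to the furan ring, and C5 is the terminal alkyne carbon with its hydrogen. The carbon end of the diazo chain, C1, has to meet the substituted alkyne carbon, C3. The nitrogen end, N4, has to meet the unsubstituted alkyne carbon, C5. In `Clc1ccc([C@H:1]2[N:8]=[N:4][CH:5]=[C:3]2c2ccco2)cc1` the atoms C1, N8, N4, C5 and C3 make up a five-membered ring, with the chlorophenyl ring on C1, the furan ring on C3, and C5 keeping its hydrogen.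

The step drawn here, read from left to right, is a 1,3-dipolar cycloaddition of a diazo compound to an alkyne.

Conventions for everything below, so I have them in one place. Unless something else is named, barriers are counted from the complex of the two partners and given in electronic energy, in the gas phase, at B3LYP-D3(BJ)/def2-SVP. Also, charges are IAO charges and bond orders are Wiberg bond orders in the IAO basis.

Now to the path. The atoms to watch are C1 and C3 on one side, N4 and C5 on the other: 2% into the stretch of the path in which the bonds change, the electronic energy at B3LYP-D3(BJ)/def2-SVP in the gas phase stands at 11.5 kcal/mol above the complex of the two partners; C1-C3 is 2.65 Å long (bond order 0.06), N4-C5 is 2.55 Å long (0.06).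

How high is the top of the climb? The calculation finds an 18.9 kcal/mol barrier at B3LYP-D3(BJ)/def2-SVP in the gas phase, in electronic energy, above the complex of the two partners. Beside it stands a 20.5 kcal/mol barrier at ωB97M-V/def2-TZVP//B3LYP-D3(BJ)/def2-SVP in the gas phase, in electronic energy, above the complex of the two partners.

Where does the transition state lie? 34% of the stretch of the path in which the bonds change lies before the transition state. And how far have C1-C3 and N4-C5 come in bond order there? At the transition state the two forming bonds stand, on average, at 27% of their change in bond order; under 40% counts as early and over 60% as late, so it is early; the per cent of the stretch measures something else, the place on the way. The path has a single stage.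

The next point to read concerns the same two bonds, C1-C3 and N4-C5: 51% into the stretch of the path in which the bonds change, the electronic energy at B3LYP-D3(BJ)/def2-SVP in the gas phase stands at 14.4 kcal/mol above the complex of the two partners; C1-C3 is 2.10 Å long (bond order 0.50), N4-C5 is 2.04 Å long (0.53).

The point at 51% of that stretch is not the path's end: its energy stands 58.1 kcal/mol above the minimum at the product end of the path. The calculation gives a reaction energy of -43.7 kcal/mol at B3LYP-D3(BJ)/def2-SVP in the gas phase, in electronic energy, between the minima at the two ends of the path.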